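`COC[C:8]1=[CH:5][C@:4](C)([C:1](=O)OC)[CH:2]=[CH:3]1`

I start with what is drawn. C4 carries two groups: a methyl group and the ester group, attached through its carbonyl carbon C1. C4 has no hydrogen. Its ring neighbour C2 is a CH, doubly bonded to C3. Its other ring neighbour C5 is also a CH, doubly bonded to C8. C8 carries the methoxymethyl group. The ring has five atoms. The reaction, with its labels, is `COC[C:8]1=[CH:5][C@:4](C)([C:1](=O)OC)[CH:2]=[CH:3]1>>COC[C:8]1=[CH:3][C@@H:2]([C:1](=O)OC)[C:4](C)=[CH:5]1`. On the right side C2 carries its hydrogen and the ester group. C4 keeps the methyl group.

As drawn, from left to right, this step is a [1,5]-sigmatropic shift of an acyl group around a cyclopentadiene ring.

I write down the bond changes. C1-C2 forms. C1-C4 breaks. C4-C5 rises to a double bond, and C3-C8 rises to a double bond. C2-C3 drops to a single bond, and C8-C5 drops to a single bond.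

What should the step look like from these structures alone? The forecaster pictured C1 bridging C4 and C2 at roughly equal distance from both. The forecaster judged this shift demanding without a polar medium, and it guessed a barrier to match. The forecaster reasoned that a nearly symmetric bridge would make C1-C4 and C1-C2 change in concert with neither leading. The transition state should then lie midway between the two ends. The path should descend to the far end in a single stage with no plateau.

Now I follow the path. Barriers are counted from the minimum at the reactant end of the path; unless something else is named they are given in electronic energy, in the gas phase, at B3LYP-D3(BJ)/def2-SVP. The bond orders are of Wiberg's kind, in the IAO basis. I keep my eye on C1, C2 and C4: 4% into the stretch of the path in which the bonds change, the electronic energy at B3LYP-D3(BJ)/def2-SVP in the gas phase stands at 8.7 kcal/mol above the minimum at the reactant end of the path; C1-C2 is 2.20 Å long (bond order 0.08), C1-C4 is 1.57 Å long (0.86).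

Where does the transition state lie? The transition state comes at 50% of the stretch of the path in which the bonds change. Back to C1, C2 and C4 at that spot: 50% into the stretch of the path in which the bonds change, the electronic energy at B3LYP-D3(BJ)/def2-SVP in the gas phase stands at 27.6 kcal/mol above the minimum at the reactant end of the path; C1-C2 is 1.84 Å long (bond order 0.47), C1-C4 is 1.85 Å long (0.46). The blind forecast that the transition state would be central holds: the two forming and breaking bonds have made 50% of their change in bond order at the transition state, on average: by that measure (under 40% early, over 60% late) it is central; where it lies on the way, in per cent of the stretch, is another measure.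

How high is the climb? The calculation gives a barrier of 30.1 kcal/mol in electronic energy above the minimum at the reactant end of the path at ωB97M-V/def2-TZVP//B3LYP-D3(BJ)/def2-SVP in the gas phase. Beside it I set a barrier of 27.6 kcal/mol in electronic energy above the minimum at the reactant end of the path at B3LYP-D3(BJ)/def2-SVP in the gas phase. The blind forecast of 37.0 kcal/mol for the barrier in electronic energy above the minimum at the reactant end of the path at B3LYP-D3(BJ)/def2-SVP in the gas phase came out 9.4 kcal/mol too high.

Do C1-C4 and C1-C2 change one after the other? At the transition state, C1-C4 and C1-C2 are about equally far along. Now each bond on its own. C1-C4 reaches half of its change at 50% of the stretch of the path in which the bonds change, and C1-C2 reaches half of its change at 51% of that stretch. On the sequence, the blind forecast that the two bonds would change together along the path holds: along the path C1-C4 and C1-C2 change together. The forecast that the path would run in one stage holds: along the path the bonds change in one stage.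

The point at 50% of the stretch of the path in which the bonds change is not the path's end: its energy stands 31.7 kcal/mol above the minimum at the product end of the path. The step comes out with a reaction energy of -4.1 kcal/mol in electronic energy between the minima at the two ends of the path at B3LYP-D3(BJ)/def2-SVP in the gas phase.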